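`C=C/[CH:2]=[N+:9](\C)[CH2-:3].OC[C:1]#[CH:6]>>C=C[C@@H:2]1[N:9](C)[CH2:3][CH:6]=[C:1]1CO`

`C=C/[CH:2]=[N+:9](\C)[CH2-:3].CO[C:1]#[CH:6]>>C=C[C@H:2]1[N:9](C)[CH2:3][CH:6]=[C:1]1OC`

The pair shown is made of two reactions of a single class: from left to right as drawn, a 1,3-dipolar cycloaddition of an azomethine ylide to an alkyne each time.

The single change between the two reactions is the group on C1: a hydroxymethyl group in the hydroxymethyl member, a methoxy group in the methoxy member. On the left-hand side of each reaction stand two molecules. One is the same ylide in both members, with a vinyl group on C2, a double bond C2-N9, a formal plus charge on N9 and a formal minus charge on the methylene end C3. The other is a terminal alkyne, with the triple bond C1-C6 and a hydrogen on C6. On the right-hand side stands one molecule, a five-membered ring of C1, C2, N9, C3 and C6. Two bonds are new there, C2-C1 and C3-C6. C2-N9 drops to a single bond, C1-C6 is a double bond, and the formal charges are gone. On both sides the changed group stands on C1, an atom whose bonds change. In the methoxy member its oxygen is bonded to C1 directly; in the hydroxymethyl member a methylene carbon lies between C1 and the oxygen, two bonds away from C1.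

The same structures, those optimised at B3LYP-D3(BJ)/def2-SVP, are used at both levels; the four reaction energies are electronic energies, computed for the gas phase; two reaction energies within 1.0 kcal/mol of each other are too close to call; otherwise the more negative one is named as the lower; one definition serves both members: right-hand side less left-hand side, taken between the separate, relaxed molecules of the two sides.

Taken at B3LYP-D3(BJ)/def2-SVP, the reaction energy is -80.0 kcal/mol in the hydroxymethyl member's case and -87.7 kcal/mol in the methoxy member's, so that the methoxy member lies 7.7 kcal/mol lower.

The hydroxymethyl member has a reaction energy of -85.1 kcal/mol at ωB97M-V/def2-TZVP, the methoxy member one of -93.7 kcal/mol, so that the methoxy member lies 8.6 kcal/mol lower.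

The difference, the methoxy member's reaction energy less the hydroxymethyl member's, is itself a reaction energy: that of a formal exchange, the methoxy member's reaction run forwards and the hydroxymethyl member's run backwards.

The shifts from B3LYP-D3(BJ)/def2-SVP to ωB97M-V/def2-TZVP are -5.1 kcal/mol (the hydroxymethyl member) and -6.0 kcal/mol (the methoxy member); that takes the difference from -7.7 kcal/mol to -8.6 kcal/mol: a change of 0.9 kcal/mol.

Within the class (545 counted pairs from 374 reactions), the median shift of a reaction energy is 3.6 kcal/mol in size, the median change of a difference 0.8 kcal/mol; eight in ten differences change by 1.9 kcal/mol or less; a lower member can be named at B3LYP-D3(BJ)/def2-SVP in 468 pairs: at ωB97M-V/def2-TZVP the same member is lower in 447, the other in none, and the call is too close in 21; this pair was itself counted.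

For a pair of the class that was not counted, take the difference at ωB97M-V/def2-TZVP to be its value at B3LYP-D3(BJ)/def2-SVP: within 1.9 kcal/mol of that value eight times out of ten; of the 468 ranked pairs the ranking survives in 447; one reaction energy alone shifts by 3.6 kcal/mol in the median, at least double the 0.8 kcal/mol of a difference; whether either level is right in itself, these counts do not say.

For this pair the rule is off by 0.9 kcal/mol, a miss within the 1.9 kcal/mol that covers eight pairs in ten; and the methoxy member keeps the lower reaction energy from B3LYP-D3(BJ)/def2-SVP to ωB97M-V/def2-TZVP.

How often such an estimate holds was counted on some computed cases of the class; for further cases it may hold less often.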